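`Br[C:1]([CH:2]=[CH2:8])=[CH2:6].CNC(=O)[CH:5]=[CH2:7]`

Six carbon atoms, C1, C2, C8, C7, C5 and C6, make up the ring of reacting atoms at the saddle point of this step, and every bond that changes lies within it. The diene `Br[C:1]([CH:2]=[CH2:8])=[CH2:6]` carries bromine on C1, an inner carbon of its four-carbon chain, and ends in the methylene carbons C6 and C8. The alkene `CNC(=O)[CH:5]=[CH2:7]` has the methylene carbon C7 at one end and C5, which bears the N-methylamide group, at the other. The whole step reads `Br[C:1]([CH:2]=[CH2:8])=[CH2:6].CNC(=O)[CH:5]=[CH2:7]>>CNC(=O)[C@@H:5]1[CH2:6][C:1](Br)=[CH:2][CH2:8][CH2:7]1`.

Two bonds form: C8-C7 is a new bond between two methylene ends, and C6-C5 is a new bond between the methylene carbon next to the brominated C1 and the amide-bearing carbon. Within the diene, C8-C2 drops to a single bond, C1-C6 drops to a single bond, and C2-C1 rises to a double bond. In the alkene, C7-C5 drops to a single bond. The product `CNC(=O)[C@H:5]1[CH2:7][CH2:8][CH:2]=[C:1](Br)[CH2:6]1` is a cyclohexene in which bromine stays on the double bond and C5 has become a stereocentre. The diene reacts in its s-cis form, and the approach located in the calculation is the endo one.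

The saddle point and the minima on both sides were optimised at B3LYP-D3(BJ)/def2-SVP in the gas phase; each other level is a single point on those structures. How high is the barrier at the geometry's own level? What does each of the other levels give for it, and how large is each shift? On the convention, what follows is electronic energy at B3LYP-D3(BJ)/def2-SVP in the gas phase wherever nothing else is named, with each barrier counted from the separated molecules.

As for the barriers, with the saddle point and the minima on both sides kept as optimised at B3LYP-D3(BJ)/def2-SVP, the barrier in electronic energy above the separated molecules in the gas phase comes to 10.7 kcal/mol at B3LYP-D3(BJ)/def2-SVP, 21.8 kcal/mol at B3LYP/def2-SVP and 10.5 kcal/mol at B3LYP-D3(BJ)/6-31G(d).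

The reaction energies are taken in the same order of levels. The geometry's own level yields a reaction energy of -48.1 kcal/mol in electronic energy between the separate, relaxed molecules of the two sides at B3LYP-D3(BJ)/def2-SVP in the gas phase. Next stands a reaction energy of -41.1 kcal/mol in electronic energy between the separate, relaxed molecules of the two sides at B3LYP/def2-SVP//B3LYP-D3(BJ)/def2-SVP in the gas phase. The remaining single point returns a reaction energy of -48.6 kcal/mol in electronic energy between the separate, relaxed molecules of the two sides at B3LYP-D3(BJ)/6-31G(d)//B3LYP-D3(BJ)/def2-SVP in the gas phase.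

The shifts of the barrier come next. Set against B3LYP-D3(BJ)/def2-SVP, B3LYP/def2-SVP//B3LYP-D3(BJ)/def2-SVP raises the barrier, counted from the separated molecules, by 11.1 kcal/mol, both in electronic energy in the gas phase. Set against B3LYP-D3(BJ)/def2-SVP, B3LYP-D3(BJ)/6-31G(d)//B3LYP-D3(BJ)/def2-SVP moves the barrier, counted from the separated molecules, by 0.1 kcal/mol, which counts as about the same, both in electronic energy in the gas phase.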